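`FC(F)(F)[C:3]([CH:5]=[CH2:4])=[CH2:1].N#CCOC(=O)[CH:7]=[CH2:2]`

What does changing the group on C3 of the diene from trifluoromethyl to chloro do to the barrier of this cycloaddition with cyanomethyl acrylate, and what do the two transition states look like?

The trifluoromethyl member is drawn as `FC(F)(F)[C:3]([CH:5]=[CH2:4])=[CH2:1].N#CCOC(=O)[CH:7]=[CH2:2]>>N#CCOC(=O)[C@H:7]1[CH2:1][C:3](C(F)(F)F)=[CH:5][CH2:4][CH2:2]1`. The varied group sits on C3, an inner carbon of the diene `[CH2:4]=[CH:5][C:3](=[CH2:1])C(F)(F)F`. Neither new bond ends on C3, but C3 is bonded to C1, and C1 takes part in the new bond C1-C7. The other new bond, C4-C2, closes at the other end of the diene, with C5 between C4 and C3. On the partner `[CH2:2]=[CH:7]C(=O)OCC#N`, the ester group sits on C7, a reacting atom, while the cyano group belongs to the alcohol part of the ester and touches no reacting atom. The chloro member, `Cl[C:3]([CH:5]=[CH2:4])=[CH2:1].N#CCOC(=O)[CH:7]=[CH2:2]>>N#CCOC(=O)[C@H:7]1[CH2:1][C:3](Cl)=[CH:5][CH2:4][CH2:2]1`, has the diene `[CH2:4]=[CH:5][C:3](=[CH2:1])Cl` and the same partner, with chlorine on C3 in place of the trifluoromethyl group. In each member two bonds form and a six-membered ring closes. C5-C3 rises to a double bond, while C4-C5, C3-C1 and C2-C7 drop to single bonds.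

The forecaster reasoned that the ester group would make the acrylate electron-poor. It reasoned that the cycloaddition should then go faster with a more electron-rich diene. The forecaster thought that chlorine would withdraw inductively but give density back to the diene through its lone pairs. The trifluoromethyl group was thought to be a pure withdrawer with no lone pairs to give back. It reasoned that this group would lower the occupied frontier orbital of the diene and weaken the charge transfer to the acrylate. The forecaster concluded that two electron-poor partners would be a poor match, and that the chloro member would have the lower barrier by a definite gap.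

Unless something else is named, an energy here is an electronic energy at ωB97M-V/def2-TZVP on geometries from B3LYP-D3(BJ)/def2-SVP in the gas phase, and a barrier is counted from the separated molecules. On the order of the two members, the blind forecast that the chloro member would have the lower barrier does not hold: the barrier in electronic energy above the separated molecules at ωB97M-V/def2-TZVP//B3LYP-D3(BJ)/def2-SVP in the gas phase for the chloro member, 16.0 kcal/mol, is higher than that for the trifluoromethyl member, 14.0 kcal/mol. In the calculation, the barrier in electronic energy above the separated molecules at ωB97M-V/def2-TZVP//B3LYP-D3(BJ)/def2-SVP in the gas phase of the trifluoromethyl member lies 2.0 kcal/mol below that of the chloro member. The blind forecast of 2.5 kcal/mol for the gap by which the chloro member would lie below the other, both barriers taken in electronic energy above the separated molecules at ωB97M-V/def2-TZVP//B3LYP-D3(BJ)/def2-SVP in the gas phase, came out 4.5 kcal/mol too large.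

Now the transition state of each member. C1 is the diene end bonded to the carbon that carries the varied group. The bond to ask about at the start is C1-C7, set beside C4-C2 at the other end of the diene. C4-C2 at the transition state of the trifluoromethyl member, 2.13 Å, is shorter than C1-C7, 2.43 Å, and C1-C7 at the transition state of the chloro member, 2.45 Å, is longer than C4-C2, 2.10 Å.

The next question is how far the bonds have changed and how evenly. The bond orders are of Wiberg's kind, in the IAO basis, at B3LYP-D3(BJ)/def2-SVP. On that scale, the two members are about the same in the C4-C2 distance, the C1-C7 distance, the mean share of their change in bond order that the two forming bonds have made and the synchronicity, all at the transition state. For the place on the path, the transition state is early in both members.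

The step ends in the ring `N#CCOC(=O)[C@@H]1CCC=C(C(F)(F)F)C1` for one member and `N#CCOC(=O)[C@@H]1CCC=C(Cl)C1` for the other, and the reaction energy in electronic energy between the separate, relaxed molecules of the two sides at ωB97M-V/def2-TZVP//B3LYP-D3(BJ)/def2-SVP in the gas phase for the chloro member, -47.9 kcal/mol, is higher than that for the trifluoromethyl member, -50.6 kcal/mol. For a second pair of barriers, the barrier in electronic energy above the separated molecules at B3LYP-D3(BJ)/def2-SVP in the gas phase for the chloro member, 9.5 kcal/mol, is higher than that for the trifluoromethyl member, 7.3 kcal/mol.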